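`CC[S:3]([CH2:7][CH3:6])=[N:1]S(=O)(=O)c1c(F)c(F)c(F)c(F)c1F`

The bonds to be made and broken, H6-N1, H6-C6 and C7-S3, carry their heavy-atom labels in the reaction as drawn: `CC[S:3]([CH2:7][CH3:6])=[N:1]S(=O)(=O)c1c(F)c(F)c(F)c(F)c1F>>[CH2:6]=[CH2:7].CC[S:3][NH:1]S(=O)(=O)c1c(F)c(F)c(F)c(F)c1F`. The step drawn here, read from left to right, is a syn elimination of a sulfilimine over five centres, the nitrogen taking the beta hydrogen, giving an alkene and a sulfenamide.

The reactant is built on S3, which bears two ethyl groups and a double bond to N1, and no atom of the drawing carries a formal charge. One of the two ethyl groups holds the labelled carbons: C7 is its methylene carbon, bonded to S3, and C6 is its methyl carbon, bearing H6 and two further hydrogens. The other ethyl group carries no labels. N1 has two neighbours, S3 and the sulfur of a sulfonyl group. That sulfonyl sulfur bears two oxygens and a benzene ring, and the five remaining ring positions all carry fluorine. The five centres of the step are H6, C6, C7, S3 and N1.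

Two bonds break, H6-C6 at the methyl carbon and C7-S3 at the methylene carbon, and one forms, H6-N1. C6-C7 rises to a double bond, and this new bond makes up ethene, in which C6 and C7 are each a methylene end. In the second product, S3 is joined to N1 by a single bond as drawn and has one ethyl group as its other neighbour, and N1 now bears the former H6 as its third neighbour.

Harmonic frequencies, geometries and energies all come from B3LYP-D3(BJ)/def2-SVP; an ideal gas, 1 atm, 298.15 K; both barriers are heights above the reactant at its lowest located minimum; throughout this class one molecule passes through the saddle point. The Gibbs free energy of activation is the electronic barrier plus the changes in zero-point energy and thermal enthalpy, plus the entropy term, which is minus the temperature times the change in entropy. A barrier of 19.9 kcal/mol in free energy stands beside this step's electronic barrier of 23.7 kcal/mol: the correction is -3.8 kcal/mol. Over 95 counted steps of the class: a median correction of -3.6 kcal/mol, -4.2 kcal/mol to -3.1 kcal/mol for four in five; this step's correction lies inside that range. Take 3.6 kcal/mol off a further step's electronic barrier to estimate its barrier in free energy; of the class's counted steps at least four in five lay within the margin, 0.6 kcal/mol. For this step the median correction gives 20.1 kcal/mol, the computed barrier 19.9 kcal/mol: a gap of 0.2 kcal/mol, inside the margin. B3LYP-D3(BJ)/def2-SVP puts this step's electronic barrier too low: on the same geometries ωB97M-V/def2-TZVP gives 35.1 kcal/mol.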